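Bonds to make and break in `N#C[S@@:2](=[O:9])[S:7][CH2:3]c1ccccc1>>N#C[S:2][OH:9].c1ccc([CH:3]=[S:7])cc1`: H3-O9 forms, H3-C3 breaks, S7-S2 breaks. Reading the structures, C3 carries the phenyl ring and H3, and S2 carries the cyano group and O9. H3 passes from C3 to O9, C3-S7 rises to a double bond and S2-O9 drops to a single bond. At the saddle point the reacting atoms H3, C3, S7, S2 and O9 form a ring of five atoms. One molecule goes in and two come out: the sulfenic acid `N#CSO` and the thiocarbonyl compound `S=Cc1ccccc1`.

As drawn, from left to right, this step is a syn elimination of a thiosulfinate over five centres, giving a thiocarbonyl compound and a sulfenic acid.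

Open questions for these notes: how high is the saddle point over the reactant, how far does that number differ from level to level, and on which side of zero does the reaction energy land each time? The saddle point and the minima on both sides were optimised at B3LYP-D3(BJ)/def2-SVP. Every other level below is a single point on that set of structures.

The level is B3LYP-D3(BJ)/def2-SVP in the gas phase, the energies are given in electronic energy and a barrier is counted from the reactant at its lowest located minimum, unless something else is named.

Start with the level of the geometries themselves. The calculation gives the step a barrier of 13.2 kcal/mol in electronic energy above the reactant at its lowest located minimum at B3LYP-D3(BJ)/def2-SVP in the gas phase. The two sides come out with a reaction energy of 1.8 kcal/mol in electronic energy between the separate, relaxed molecules of the two sides at B3LYP-D3(BJ)/def2-SVP in the gas phase.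

Now B3LYP/6-31G(d), on the same set of structures. What does the step cost here? The answer is a barrier of 14.9 kcal/mol in electronic energy above the reactant at its lowest located minimum at B3LYP/6-31G(d)//B3LYP-D3(BJ)/def2-SVP in the gas phase. Its two sides stand at a reaction energy of -4.9 kcal/mol in electronic energy between the separate, relaxed molecules of the two sides at B3LYP/6-31G(d)//B3LYP-D3(BJ)/def2-SVP in the gas phase. Against the starting level, in electronic energy in the gas phase, the change from B3LYP-D3(BJ)/def2-SVP to B3LYP/6-31G(d)//B3LYP-D3(BJ)/def2-SVP raises the barrier, counted from the reactant at its lowest located minimum, by 1.7 kcal/mol.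

Next in line is B3LYP-D3(BJ)/def2-TZVP, which keeps the name of the starting level and swaps the basis set. Computed this way, the step has a barrier of 21.3 kcal/mol in electronic energy above the reactant at its lowest located minimum at B3LYP-D3(BJ)/def2-TZVP//B3LYP-D3(BJ)/def2-SVP in the gas phase. For the two sides, the entry is a reaction energy of 10.4 kcal/mol in electronic energy between the separate, relaxed molecules of the two sides at B3LYP-D3(BJ)/def2-TZVP//B3LYP-D3(BJ)/def2-SVP in the gas phase. Set beside the starting level, in electronic energy in the gas phase, the change from B3LYP-D3(BJ)/def2-SVP to B3LYP-D3(BJ)/def2-TZVP//B3LYP-D3(BJ)/def2-SVP raises the barrier, counted from the reactant at its lowest located minimum, by 8.1 kcal/mol.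

A second functional comes in with ωB97X-D/6-311+G(d,p). Same questions again: how high, and which side of zero? The saddle point stands at a barrier of 20.3 kcal/mol in electronic energy above the reactant at its lowest located minimum at ωB97X-D/6-311+G(d,p)//B3LYP-D3(BJ)/def2-SVP in the gas phase. The two sides give a reaction energy of -0.7 kcal/mol in electronic energy between the separate, relaxed molecules of the two sides at ωB97X-D/6-311+G(d,p)//B3LYP-D3(BJ)/def2-SVP in the gas phase. Measured from the starting level, in electronic energy in the gas phase, the change from B3LYP-D3(BJ)/def2-SVP to ωB97X-D/6-311+G(d,p)//B3LYP-D3(BJ)/def2-SVP raises the barrier, counted from the reactant at its lowest located minimum, by 7.1 kcal/mol.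

That functional also appears with another basis set, as ωB97X-D/def2-TZVP. The step there has a barrier of 25.5 kcal/mol in electronic energy above the reactant at its lowest located minimum at ωB97X-D/def2-TZVP//B3LYP-D3(BJ)/def2-SVP in the gas phase. Its two sides come to a reaction energy of 9.3 kcal/mol in electronic energy between the separate, relaxed molecules of the two sides at ωB97X-D/def2-TZVP//B3LYP-D3(BJ)/def2-SVP in the gas phase. For the note on this last entry, in electronic energy in the gas phase, the change from B3LYP-D3(BJ)/def2-SVP to ωB97X-D/def2-TZVP//B3LYP-D3(BJ)/def2-SVP raises the barrier, counted from the reactant at its lowest located minimum, by 12.3 kcal/mol.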